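Look at what sits on the reacting atoms as you read the step: `FC(F)(F)[C:2]#[N+:3][O-:4].COC(=O)[C:7](OC(C)=O)=[CH2:1]>>COC(=O)[C@@:7]1(OC(C)=O)[C:2](C(F)(F)F)=[N:3][O:4][CH2:1]1`. As drawn, from left to right, this step is a 1,3-dipolar cycloaddition of a nitrile oxide to an alkene.

What does the left side hold? One molecule, `[O-:4][N+:3]#[C:2]C(F)(F)F`, is the nitrile oxide: a chain of three atoms, C2, N3 and O4, with a triple bond C2-N3, a formal plus charge on N3 and a formal minus charge on O4. A trifluoromethyl group sits on C2. The other molecule, `[CH2:1]=[C:7](OC(C)=O)C(=O)OC`, is the alkene, with its double bond C7-C1. What sits at the two ends of that bond? C7 bears two groups: a methyl ester group, joined through its carbonyl carbon, and an acetate group, joined through its oxygen. C1 is a methylene end, with two hydrogens and no other group.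

The right side holds a single molecule, `COC(=O)[C@:7]1(OC(C)=O)[CH2:1][O:4][N:3]=[C:2]1C(F)(F)F`. Which bonds are new there? C2-C7 forms between the carbon of the nitrile oxide and the substituted end of the alkene, and O4-C1 forms between the oxygen and the methylene end. Which bonds are gone? The triple bond C2-N3 gives way to a double bond, C7-C1 drops to a single bond, and the formal charges on N3 and O4 are gone. The product has a ring of five atoms, in the order C7, C2, N3, O4, C1. You can also read a stereocentre at C7, and the product is drawn as one of its two mirror forms.

All energies are electronic energies in the gas phase; reaction energies are differences between the separate, relaxed molecules of the two sides; only the level of the energy changes: the geometries are those of B3LYP-D3(BJ)/def2-SVP. This step's reaction energy is -46.9 kcal/mol at B3LYP-D3(BJ)/def2-SVP and -40.7 kcal/mol at B3LYP-D3(BJ)/def2-TZVP; the shift is +6.2 kcal/mol. Within the class, over 1,539 counted steps, the shift has its median at +4.4 kcal/mol; +3.3 kcal/mol to +5.6 kcal/mol holds eight of ten; among those counted, this step lies over that span. For a further step of this class, the class's rule gives its reaction energy at B3LYP-D3(BJ)/def2-TZVP as the one at B3LYP-D3(BJ)/def2-SVP plus 4.4 kcal/mol, with a margin of 1.2 kcal/mol (how far the span above reaches from its median); such a margin covers the move from one level to the other and says nothing of the error left at the second. This step by the rule: -46.9 kcal/mol plus 4.4 kcal/mol comes to -42.5 kcal/mol; the calculation at B3LYP-D3(BJ)/def2-TZVP has -40.7 kcal/mol; 1.8 kcal/mol apart, outside the margin. On the same geometries the more reliable ωB97M-V/def2-TZVP gives this step a reaction energy of -53.3 kcal/mol.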